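What is on the page? `C=C[CH:13](C[C:8](C)=[O:14])[OH:4]>>C=C[C:13](C[CH:8](C)[OH:14])=[O:4]` is the first reaction, and `C/[CH:10]=[C:3](/O)[N:12](O)[C:7](N)=O>>C[C@H:10]([C:7](N)=O)/[C:3](O)=[N:12]/O` is the second reaction. Both are open chains as drawn, and neither drawing has a ring. I take them in turn. I stay with each drawing until I can name every atom involved.

I start with the first reaction. What goes in is a chain with two oxygen atoms. At one end sits a vinyl group. Next to the vinyl group stands C13, a carbon that bears a hydroxyl group and one hydrogen, H13. The hydroxyl oxygen is O4, and its hydrogen is H4. A methylene group links C13 to C8. C8 is a ketone carbon: it carries a methyl group and a double bond to O14. I have an allylic alcohol at one end and a methyl ketone at the other.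

Now the changes. The C13-H13 bond breaks. The O4-H4 bond breaks. The C8-H13 bond forms. The O14-H4 bond forms. The C13-O4 bond rises to a double bond. The C8-O14 bond drops to a single bond. I check the hydrogens: H13 leaves carbon for carbon, and H4 leaves oxygen for oxygen. The reacting atoms form a ring of six atoms: C13, H13, C8, O14, H4, O4. I walk around it once, and each neighbouring pair is a bond on my list. What is there at the end that was absent at the start? A ketone at C13 and a secondary alcohol at C8. The alcohol and the ketone have swapped places along the chain. The vinyl group now sits on a carbonyl carbon. The methylene group and the methyl group stay as drawn. I commit to my reading of the first reaction.

All barriers here stand at ωB97M-V/def2-TZVP on geometries from B3LYP-D3(BJ)/def2-SVP in the gas phase; each barrier is counted from the minimum at the reactant end of the path. Temperature 298.15 K; zero-point and thermal terms from a frequency calculation at B3LYP-D3(BJ)/def2-SVP. The first reaction's barrier in kcal/mol: electronic energy 58.0; with zero-point energy 53.2; enthalpy 52.6; free energy (harmonic, 1 atm) 54.5; free energy (low modes after Grimme, 1 M) 54.1.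

Now the second reaction, and I go back to its drawing. The chain starts with a methyl group on C10. C10 bears one hydrogen and a double bond to C3. C3 carries a hydroxyl group and is bonded to N12. N12 carries a hydroxyl group of its own and is bonded to C7. C7 is the carbonyl carbon of a carbamoyl group, with a double bond to oxygen and an amino group. The hydrogens sit on the methyl group, on C10, on the two hydroxyl groups and on the amino group.

Now the changes here. The C7-C10 bond forms. The N12-C7 bond breaks. The N12-C3 bond rises to a double bond. The C3-C10 bond drops to a single bond. The carbamoyl group leaves N12 and lands on C10. The reacting atoms form a ring of four atoms: C7, N12, C3, C10. The double bond has moved from C10 and C3 to C3 and N12. C10 ends with four different groups: the methyl group, its hydrogen, C3 and C7. The drawing marks it as a stereocentre. C3 and N12 each keep their hydroxyl group. I commit to my reading here too.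

The second reaction's barrier in kcal/mol: electronic energy 53.5; with zero-point energy 51.7; enthalpy 51.7; free energy (harmonic, 1 atm) 51.8; free energy (low modes after Grimme, 1 M) 51.7. From 1 atm to 1 M neither free-energy barrier moves: in each reaction one species becomes one saddle point. What is left of the last step once the standard state is set aside, -0.4 in the first reaction and -0.1 kcal/mol in the second, is the low modes' treatment after Grimme.

I put the two drawings next to each other. Both begin as open chains with a carbon-carbon double bond and a carbonyl group. In the first reaction the carbon-carbon double bond stays as drawn and the carbonyl group takes part. In the second reaction the carbon-carbon double bond takes part and the carbonyl group stays as drawn. Nitrogen stands in the second reaction alone. Two bonds form and two break in the first reaction; one forms and one breaks in the second. The reacting atoms make a ring of six in the first reaction and a ring of four in the second. Each reaction ends with a double bond where a single bond stood: carbon to oxygen in the first, carbon to nitrogen in the second.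

Side by side, in the first reaction a hydrogen is among the atoms whose bonds form or break, in the second reaction none is; both start from one molecule and end as one; the two are paired because their electronic barriers lie within 5.0 kcal/mol, their heavy atoms within three, they share no molecule and are not of one class. The first reaction's barrier is the higher in both: by 4.5 kcal/mol in electronic energy and by 2.4 kcal/mol in free energy (low modes after Grimme, 1 M), a gap narrower by 2.1 kcal/mol. Zero-point energy changes the first reaction's barrier less the second's by -3.0, the step to enthalpy by -0.6, the step to free energy by +1.8 and the last step by -0.3 kcal/mol; a plus raises the first reaction's barrier against the second's. No other step moves the gap as far as zero-point energy does; in 74 of every 100 pairs of this kind (a hydrogen at the changing bonds in one reaction alone; both from one molecule to one) chosen as this one is, computed alike, in which one step leads at all, the same step leads; zero-point energy and the step to free energy pull against each other. With zero-point energy the first reaction's barrier changes by -4.8 and the second reaction's by -1.8 kcal/mol: the lower step is the first reaction's.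

The C13-H13 bond that breaks sits on the carbon bearing the hydroxyl group and the vinyl group, with a methylene carbon between C13 and C8. Before anything changes the first reaction has ten bonds to hydrogen as drawn, the second eight. The first reaction has ten modes above 2,500 cm-1 in the reactant and eight at the saddle point; the second has eight and eight; in both the first count equals the number of bonds to hydrogen atoms; in the first reaction two bonds to hydrogen break, C13-H13 and O4-H4, and two such modes are missing at the saddle point; in the second reaction none breaks and none is missing. The modes above 2,500 cm-1 move the first reaction's barrier by -9.3 and the second's by -0.1 kcal/mol: the first reaction's part is the lower; all other modes together move the first's by +4.5 and the second's by -1.7 kcal/mol. As in 79 of 100 pairs of this kind, the reaction with a hydrogen among the atoms whose bonds form or break has the lower zero-point step; this share is counted over all pairs of the kind, and asks only which zero-point step is the lower. The modes above 2,500 cm-1 are the stretches of the bonds to hydrogen; in the first reaction the two bonds to hydrogen that break have no such stretch at the saddle point, and these stretches' zero-point energy comes off the barrier; all other modes together close again 6.2 kcal/mol of the gap of 9.2 kcal/mol that the modes above 2,500 cm-1 put between the two zero-point steps.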